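`O=[N+]([O-])/[CH:8]=[CH:1]/[CH:4]=[CH2:3].C/[N:9]=[CH:7]/C1OCCO1`

The nitro group sits on C8, one terminus of the diene `O=[N+]([O-])/[CH:8]=[CH:1]/[CH:4]=[CH2:3]`, and the chain runs from there through C1 and C4 to C3, a methylene end. The imine `C/[N:9]=[CH:7]/C1OCCO1` has two reacting atoms: N9 carries a methyl group, and C7 carries a dioxolane ring. Of the four reacting ends, C3 alone bears no group beyond hydrogen.

Which bonds can form between these ends? There are two ways to join them. In the ortho pairing C8-C7 and C3-N9 form, as drawn for the exo ortho path in `O=[N+]([O-])/[CH:8]=[CH:1]/[CH:4]=[CH2:3].C/[N:9]=[CH:7]/C1OCCO1>>C[N:9]1[CH2:3][CH:4]=[CH:1][C@@H:8]([N+](=O)[O-])[C@@H:7]1C1OCCO1`. In the meta pairing C3-C7 and C8-N9 form, as drawn for the endo meta path in `O=[N+]([O-])/[CH:8]=[CH:1]/[CH:4]=[CH2:3].C/[N:9]=[CH:7]/C1OCCO1>>C[N:9]1[C@@H:8]([N+](=O)[O-])[CH:1]=[CH:4][CH2:3][C@H:7]1C1OCCO1`. Each pairing goes by an exo and an endo path, which gives four rivals: exo ortho, endo meta, endo ortho and exo meta. On all four the reacting atoms form a ring of six atoms at the transition state. C1-C4 rises to a double bond, while C8-C1, C4-C3 and C7-N9 drop to a single bond.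

Which path should have the lowest barrier, to look at the structures alone? The forecaster reasoned that the nitro group would drain electron density from the conjugated system and leave C3 as the most electrophilic carbon. The forecaster reasoned that N9 would be the nucleophilic end of the imine. It reasoned that N9 would reach toward C3 and that C7 would subsequently close on C8. Both ortho paths should then lie below both meta paths. The meta pairing was expected to fight the polarization of both partners. The forecaster judged that placing the dioxolane ring exo would cost less than placing it endo, in either pairing. The row should thus run exo ortho, endo ortho, exo meta, endo meta, from the lowest barrier up.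

The level is ωB97M-V/def2-TZVP//B3LYP-D3(BJ)/def2-SVP in the gas phase, the energies are given in electronic energy and a barrier is counted from the separated molecules, unless something else is named. On the sequence of the four barriers, the blind forecast that the barriers would rise in the order the exo ortho path, the endo ortho path, the exo meta path and the endo meta path does not hold: in rising order of the barrier in electronic energy above the separated molecules at ωB97M-V/def2-TZVP//B3LYP-D3(BJ)/def2-SVP in the gas phase: the exo ortho path, 16.2 kcal/mol; the exo meta path, 18.5 kcal/mol; the endo ortho path, 21.7 kcal/mol; the endo meta path, 23.1 kcal/mol.

How far have the bonds of each path come at its transition state? Bond orders are Wiberg bond orders in the IAO basis, at B3LYP-D3(BJ)/def2-SVP. The exo ortho path closes C8-C7 and C3-N9. C8-C7 stands at 21% of its change in bond order at the transition state of the exo ortho path, while C3-N9 stands at 47% of its change in bond order. The endo meta path closes C3-C7 and C8-N9. C3-C7 stands at 45% of its change in bond order at the transition state of the endo meta path, while C8-N9 stands at 33% of its change in bond order. The endo ortho path has the bonds of the exo ortho path. C8-C7 stands at 31% of its change in bond order at the transition state of the endo ortho path, while C3-N9 stands at 44% of its change in bond order. The exo meta path has those of the endo meta path. C3-C7 stands at 40% of its change in bond order at the transition state of the exo meta path, while C8-N9 stands at 41% of its change in bond order.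

How do the two exo paths, which differ in their pairing, compare? The exo ortho path is favoured over the exo meta path, of the paths computed: the barrier in electronic energy above the separated molecules at ωB97M-V/def2-TZVP//B3LYP-D3(BJ)/def2-SVP in the gas phase of the exo ortho path lies 2.3 kcal/mol below that of the exo meta path. Between the exo and the endo path of the ortho pairing, the barrier in electronic energy above the separated molecules at ωB97M-V/def2-TZVP//B3LYP-D3(BJ)/def2-SVP in the gas phase of the endo ortho path lies 5.5 kcal/mol above that of the exo ortho path. Between two paths that differ in both respects, the barrier in electronic energy above the separated molecules at ωB97M-V/def2-TZVP//B3LYP-D3(BJ)/def2-SVP in the gas phase of the exo ortho path lies 6.9 kcal/mol below that of the endo meta path.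

How evenly do the two new bonds of a path grow? In rising order of the synchronicity at the transition state: the exo ortho path, 0.62; the endo ortho path, 0.82, and the endo meta path, 0.84, about the same; the exo meta path, 0.98. Within the two exo paths, at the transition state of the exo ortho path, C3-N9 is further along than C8-C7, and C8-N9 and C3-C7 are about equally far along at the transition state of the exo meta path.

Where on the path do the four transition states stand? The transition state of the exo ortho path is early, the transition state of the endo meta path is early and the transition state of the endo ortho path is early. The transition state of the exo meta path is central.

And at the level that supplied the geometries? The calculation also gives a barrier of 7.0 kcal/mol in electronic energy above the separated molecules at B3LYP-D3(BJ)/def2-SVP in the gas phase on the exo ortho path. Beside it stands a barrier of 14.1 kcal/mol in electronic energy above the separated molecules at B3LYP-D3(BJ)/def2-SVP in the gas phase on the endo meta path. Next comes a barrier of 13.2 kcal/mol in electronic energy above the separated molecules at B3LYP-D3(BJ)/def2-SVP in the gas phase on the endo ortho path. Then comes a barrier of 9.2 kcal/mol in electronic energy above the separated molecules at B3LYP-D3(BJ)/def2-SVP in the gas phase on the exo meta path.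

Now the reaction energies. In rising order of the reaction energy in electronic energy between the separate, relaxed molecules of the two sides at ωB97M-V/def2-TZVP//B3LYP-D3(BJ)/def2-SVP in the gas phase: the endo meta path, -41.0 kcal/mol, and the exo meta path, -40.4 kcal/mol, about the same; the exo ortho path, -37.2 kcal/mol; the endo ortho path, -34.8 kcal/mol. Does the reaction energy go along with the barrier here?

Among the four paths, in three of the five pairs that differ in both, the lower barrier in electronic energy above the separated molecules at ωB97M-V/def2-TZVP//B3LYP-D3(BJ)/def2-SVP in the gas phase goes with the higher reaction energy between the separate, relaxed molecules of the two sides, in the other two with the lower: the two do not go one way together; in one further pair the barrier differs though the reaction energy does not.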